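`C[N:1]([CH:2]=[O:7])[Si:8](C)(C)C>>C/[N:1]=[CH:2]/[O:7][Si:8](C)(C)C`

`C[N:1]([C:2](C1OCCO1)=[O:7])[Si:8](C)(C)C>>C/[N:1]=[C:2](\C1OCCO1)[O:7][Si:8](C)(C)C`

As drawn, from left to right, either reaction is a 1,3-shift of a silyl group from nitrogen to oxygen.

What stays the same in both reactions is the reacting core: an amide whose nitrogen N1 carries a methyl group and a trimethylsilyl group, with the carbonyl carbon C2 double-bonded to O7. The silicon of that silyl group is Si8. In the hydrogen member and the 1,3-dioxolan-2-yl member alike, the Si8-O7 bond forms and the Si8-N1 bond breaks. N1-C2 rises to a double bond, and C2-O7 drops to a single bond. The one change between the two sits on C2. In the hydrogen member, C2 bears a hydrogen atom, which makes the starting material a formamide. In the 1,3-dioxolan-2-yl member, C2 bears a ring instead. That ring has five atoms, two oxygens and three carbons, and it is attached through the carbon between its two oxygens. C2 keeps its three neighbours throughout. The varied group therefore stands on the carbon between N1 and O7, next to the two atoms that exchange the silicon. Each product is a silyl imidate, with the methyl group on nitrogen, the trimethylsilyl group on oxygen, and the group on C2 unchanged.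

A barrier means, for both members, the height above the reactant at its lowest located minimum; every barrier below is an electronic energy in the gas phase; one set of geometries, from B3LYP-D3(BJ)/def2-SVP, serves both levels; no lower barrier is named where the two lie within 1.0 kcal/mol.

At B3LYP-D3(BJ)/def2-SVP the barrier is 21.4 kcal/mol for the hydrogen member and 18.8 kcal/mol for the 1,3-dioxolan-2-yl member; the 1,3-dioxolan-2-yl member's is the lower by 2.6 kcal/mol.

The barriers at ωB97M-V/def2-TZVP are 18.8 kcal/mol for the hydrogen member and 16.9 kcal/mol for the 1,3-dioxolan-2-yl member: the 1,3-dioxolan-2-yl member has the lower barrier, by 1.9 kcal/mol.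

With the change of level the hydrogen member's barrier moves by -2.6 kcal/mol and the 1,3-dioxolan-2-yl member's by -1.9 kcal/mol; with its sign, as the 1,3-dioxolan-2-yl member's barrier less the hydrogen member's, the gap reads -2.6 kcal/mol and then -1.9 kcal/mol: a move of 0.7 kcal/mol.

Among 244 counted pairs that 171 reactions of the class form, a gap moves by 0.4 kcal/mol in the median where a barrier moves by 2.1 kcal/mol (sizes alone), and by 0.8 kcal/mol or less in eight pairs of ten; counted over the 162 pairs whose gap is called at B3LYP-D3(BJ)/def2-SVP: the same order at ωB97M-V/def2-TZVP in 134, the other order in none, too close to call in 28; the count takes in this pair too.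

If a further pair of this class is in question, what the gap is at B3LYP-D3(BJ)/def2-SVP serves as the estimate at ωB97M-V/def2-TZVP, and eight of ten stay within 0.8 kcal/mol of that; a barrier by itself moves by 2.1 kcal/mol in the median, at least twice as far as a gap (0.4 kcal/mol); none of these numbers says how accurate either level is.

Here the gap moves by 0.7 kcal/mol, which is within the allowance of 0.8 kcal/mol; the pair's order holds: the 1,3-dioxolan-2-yl member has the lower barrier at B3LYP-D3(BJ)/def2-SVP and at ωB97M-V/def2-TZVP.

How often such an estimate holds was counted on some computed cases of the class; for further cases it may hold less often.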